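Which groups sit on or next to the reacting atoms in `CC(=O)[N-:7][N+:4](C)=[CH2:9].C[C:5](C)=[CH2:3]>>CC(=O)[N:7]1[N:4](C)[CH2:9][CH2:3][C:5]1(C)C`?

As drawn, from left to right, this step is a 1,3-dipolar cycloaddition of an azomethine imine to an alkene.

In the azomethine imine, N7 bears the formal negative charge and is joined to the carbonyl carbon of an acetyl group. Its neighbour N4 bears the formal positive charge and a methyl group, and a double bond joins N4 to C9. C9 is a methylene end with two hydrogens and no other substituent. The alkene carries both of its substituents on one carbon: C5 bears two methyl groups, and C3 is a methylene end with two hydrogens.

Which atoms of the two molecules become bonded? The chain N7, N4, C9 offers its two ends, and the alkene offers C3 and C5. C9 joins C3, and N7 joins C5, so C9-C3 and N7-C5 are the two new bonds. The two methylene ends become bonded to each other, and the nitrogen with the acetyl group becomes bonded to the carbon with the two methyl groups.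

What becomes of the two double bonds? C9-N4 drops to a single bond, and C3-C5 drops to a single bond.

What is new in the product? It has a ring of five atoms, N7, N4, C9, C3 and C5, with the two nitrogens adjacent, and both formal charges are gone. N7 now bears C5 as a third neighbour beside N4 and the acetyl group. C5 now bears four carbon or nitrogen neighbours: N7, C3 and its two methyl groups. C9 and C3 are adjacent methylene groups of the ring.

Geometries from B3LYP-D3(BJ)/def2-SVP; on them electronic energies in the gas phase, barriers from the separated molecules. 13.7 kcal/mol at M06-2X/def2-TZVP, 13.2 kcal/mol at ωB97M-V/def2-TZVP: this step's barrier moves by -0.5 kcal/mol between the two. Of its class 95 steps are computed alike: for them that move has a median of -0.2 kcal/mol, and eight of ten lie between -0.7 kcal/mol and +0.1 kcal/mol: this step lies inside that span. Between M06-2X/def2-TZVP and ωB97M-V/def2-TZVP the class's median move is small, -0.2 kcal/mol: on a next step of this class computed alike it is the allowance that counts: 0.5 kcal/mol around the barrier at M06-2X/def2-TZVP with the median added, as in eight of ten or more of these steps. On this step itself 13.7 kcal/mol with the median added gives 13.5 kcal/mol, 0.3 kcal/mol from the 13.2 kcal/mol at ωB97M-V/def2-TZVP: within that allowance; with nothing added the two barriers lie 0.5 kcal/mol apart; this step is one of the 95 steps counted.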